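`CC[C:1]#[N+:9][CH2-:3].C1[CH:8]=[CH:5]1`

An ethyl group sits on C1 of the open-chain molecule, and the other end of that chain, C3, is a methylene end with two hydrogens. In the ring partner, C5 and C8 each bear one hydrogen, and a methylene carbon bridges them. The reaction is `CC[C:1]#[N+:9][CH2-:3].C1[CH:8]=[CH:5]1>>CC[C:1]1=[N:9][CH2:3][C@@H:5]2C[C@H:8]12`

As drawn, from left to right, this step is a 1,3-dipolar cycloaddition of a nitrile ylide to an alkene.

The ylide is a chain of three heavy atoms, C1, N9 and C3, drawn with a triple bond from C1 to N9. N9 carries the formal positive charge and C3 the formal negative charge, so the molecule is neutral as a whole. The alkene is cyclopropene: a three-membered ring of C5, C8 and the methylene carbon, with the double bond between C5 and C8. Neither alkene carbon carries a substituent beyond its hydrogen and the ring methylene. The two alkene carbons are equivalent as drawn, so which of them meets C1 is a matter of labelling alone.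

Two bonds form in this step. C1-C8 joins the carbon bearing the ethyl group to one alkene carbon, and C3-C5 joins the methylene end to the other. C8-C5 drops to a single bond. New in the product is a five-membered ring of C1, N9, C3, C5 and C8, fused along C5-C8 to the retained three-membered ring. C1 now bears a double bond to N9, the formal charges are gone, and C5 and C8 are stereocentres.

Both barriers are electronic energies in the gas phase, counted from the complex of the two partners, on geometries from B3LYP-D3(BJ)/def2-SVP. Counted from the separated molecules this step's barrier at M06-2X/def2-TZVP is 1.2 kcal/mol: the two first bind to a complex 3.5 kcal/mol below them, and it is from that complex that the climb to the saddle point starts; so the barriers here count from it. At M06-2X/def2-TZVP this step's barrier is 4.7 kcal/mol, at ωB97M-V/def2-TZVP 4.3 kcal/mol: a move by -0.4 kcal/mol. Of its class 193 steps are computed alike: for them that move has a median of 0.0 kcal/mol, and eight of ten lie between -0.3 kcal/mol and +0.5 kcal/mol: this step lies under the lower end of that span. A small median move, 0.0 kcal/mol: what counts on a next step of this class computed alike is the allowance, 0.5 kcal/mol around the barrier at M06-2X/def2-TZVP with the median added: it held in eight of ten or more of these steps. For this step too the sum came within the allowance: 4.7 kcal/mol, 0.4 kcal/mol from its barrier at ωB97M-V/def2-TZVP; that allowance is the span's longer side: a step can lie beyond the nearer end of the span and within the allowance; with nothing added the two barriers lie 0.4 kcal/mol apart; this step is one of the 193 steps counted.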